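Let us start by putting the same two molecules on the board, `O=[C:8]=[C:7](Cl)Cl` and `N#CC[C:1]#[C:6]C(F)(F)F`, and reading them slowly. In the cumulated unit of the chlorinated molecule, C8 is the carbonyl carbon and C7 carries both chlorines. In the other molecule, a triple bond joins C1 and C6. C1 carries the cyanomethyl group and C6 carries the trifluoromethyl group. That gives us our names: C6 is the heavier-group carbon and C1 is the lighter-group carbon.

These two molecules can join in two ways, and we write both down. The heavier-group carbon to carbonyl carbon path is `O=[C:8]=[C:7](Cl)Cl.N#CC[C:1]#[C:6]C(F)(F)F>>N#CC[C:1]1=[C:6](C(F)(F)F)[C:8](=O)[C:7]1(Cl)Cl`, and on it C8-C6 and C7-C1 form. The lighter-group carbon to carbonyl carbon path is `O=[C:8]=[C:7](Cl)Cl.N#CC[C:1]#[C:6]C(F)(F)F>>N#CC[C:1]1=[C:6](C(F)(F)F)[C:7](Cl)(Cl)[C:8]1=O`, and on it C8-C1 and C7-C6 form. Each product holds a four-membered ring with one carbon-carbon double bond in it, and the two products carry the same atoms in a different arrangement. In the ring from the heavier-group path, the carbonyl carbon C8 sits next to the trifluoromethyl-bearing C6. In the ring from the lighter-group path, C8 sits next to C1, and the carbon with the two chlorines sits next to C6. On both paths C7-C8 drops to a single bond and C1-C6 drops to a double bond.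

Before we measure anything, by bond order is meant the Wiberg bond order in the IAO basis, by charge the IAO charge, at B3LYP-D3(BJ)/def2-SVP. Three questions now stand open on the board. How far has each new bond come at each transition state? How high is each barrier? Where do the two saddle points differ from each other?

Let us walk along the heavier-group carbon to carbonyl carbon path. Its optimised saddle point has lengths of 2.95 Å for C7-C1 and 1.85 Å for C8-C6 at the transition state of the heavier-group carbon to carbonyl carbon path. Which of the two new bonds has come further here? In the calculation, at the transition state of the heavier-group carbon to carbonyl carbon path, C7-C1 is less advanced than C8-C6.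

Now we go through the same steps for the lighter-group carbon to carbonyl carbon path. Its optimised saddle point has lengths of 2.89 Å for C7-C6 and 1.78 Å for C8-C1 at the transition state of the lighter-group carbon to carbonyl carbon path. We ask the same question of this pair, and the answer is that C8-C1 is further along than C7-C6 at the transition state of the lighter-group carbon to carbonyl carbon path. Stepping back to view both structures, the transition state is early in both paths.

How high are these two saddle points? We need our convention on the board for this: unless something else is named, barriers are counted from the separated molecules and given in electronic energy, in the gas phase, at ωB97M-V/def2-TZVP//B3LYP-D3(BJ)/def2-SVP. Setting the two paths side by side, from the lighter-group carbon to carbonyl carbon path to the heavier-group carbon to carbonyl carbon path the barrier in electronic energy above the separated molecules at ωB97M-V/def2-TZVP//B3LYP-D3(BJ)/def2-SVP in the gas phase goes down by 3.3 kcal/mol, from 24.8 kcal/mol to 21.5 kcal/mol. The verdict of the calculation is that the heavier-group carbon to carbonyl carbon path is favoured over the lighter-group carbon to carbonyl carbon path, of the paths computed.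

What about the two products, measured against the starting molecules? Here the reaction energy in electronic energy between the separate, relaxed molecules of the two sides at ωB97M-V/def2-TZVP//B3LYP-D3(BJ)/def2-SVP in the gas phase on the lighter-group carbon to carbonyl carbon path, -55.9 kcal/mol, is higher than that on the heavier-group carbon to carbonyl carbon path, -57.1 kcal/mol.

Let us now compare the two saddle points atom by atom, beginning with the carbonyl carbon. For that atom, the charge on C8 at the transition state of the lighter-group carbon to carbonyl carbon path, 0.31 e, and that at the transition state of the heavier-group carbon to carbonyl carbon path, 0.31 e, are about the same. We move along to the carbon with the two chlorines, where the charge on C7 at the transition state of the lighter-group carbon to carbonyl carbon path, -0.17 e, is more positive than that at the transition state of the heavier-group carbon to carbonyl carbon path, -0.20 e.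

That leaves the two carbons of the former triple bond, and we take them path by path. The heavier-group path shows -0.07 e on C6 at the transition state of the heavier-group carbon to carbonyl carbon path and 0.11 e on C1. The lighter-group path shows -0.01 e on C6 at the transition state of the lighter-group carbon to carbonyl carbon path and 0.04 e on C1.

We finish with the pair of barriers from the calculation that produced these geometries: the barrier in electronic energy above the separated molecules at B3LYP-D3(BJ)/def2-SVP in the gas phase on the heavier-group carbon to carbonyl carbon path, 13.5 kcal/mol, is lower than that on the lighter-group carbon to carbonyl carbon path, 16.0 kcal/mol.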